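`CC(=O)[N-:5]/[N+:7](C)=[N:3]/C.C[C:6]#[C:4]Br`

How far along its path does the saddle point of this step lie, how does that go with the reaction energy, and does the step stand with its class?

At the saddle point the reacting atoms form a ring of five atoms: three nitrogen atoms, N3, N7 and N5, and two carbon atoms, C4 and C6. The reaction as drawn is `CC(=O)[N-:5]/[N+:7](C)=[N:3]/C.C[C:6]#[C:4]Br>>CC(=O)[N:5]1[N:7](C)[N:3](C)[C:4](Br)=[C:6]1C`. The step drawn here, read from left to right, is a 1,3-dipolar cycloaddition of an azimine to an alkyne.

The azimine `C/[N:3]=[N+:7](\C)[N-:5]C(C)=O` is an open chain of three nitrogen atoms, N5, N7 and N3, with N7 in the middle. As drawn, N5 bears a formal negative charge and N7 a formal positive charge; N7 is joined to N3 by a double bond and to N5 by a single bond. Each of the three nitrogen atoms carries one group: an acetyl group on N5, attached through its carbonyl carbon, and a methyl group on each of N7 and N3. The alkyne `C[C:6]#[C:4]Br` has its triple bond between C4 and C6. C4 carries a bromine atom and C6 a methyl group.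

Two bonds form between the two molecules. The new bond N3-C4 joins the methyl-bearing end of the nitrogen chain to the bromine-bearing carbon. The new bond N5-C6 joins the acetyl-bearing end of the chain to the methyl-bearing carbon. No bond breaks in this step, and every atom of the two molecules stands in the product `CC(=O)[N:5]1[C:6](C)=[C:4](Br)[N:3](C)[N:7]1C`. N3-N7 drops to a single bond, and C4-C6 drops to a double bond. N7-N5 is drawn as a single bond on both sides of the reaction. The product is drawn with no formal charges, and its ring runs from N5 through N7, N3, C4 and C6 back to N5. In that ring C4 still bears the bromine atom, C6 the methyl group, N5 the acetyl group, and N7 and N3 their methyl groups.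

At B3LYP-D3(BJ)/def2-SVP in the gas phase: electronic energies, counted from the complex of the two partners; a bond's progress is the share made of its change in Wiberg bond order between the path's two ends. This step's barrier is 14.9 kcal/mol and its reaction energy -53.3 kcal/mol. The saddle point in numbers: N3-C4 2.19 Å (bond order 0.30) and N5-C6 2.26 Å (bond order 0.25). At the saddle point the two forming bonds have come 27% of their way on the mean; its class, 158 steps computed alike, has a median of 30%, with eight of ten from 28% to 32%: this step lies at the lower edge of that span, within a point of its end. Up to a reaction energy of -51.5 kcal/mol, their median, these steps make up the more downhill half, with saddle points at a median of 29%; the other half at 30%: within a point of each other: in this class the two halves do not part; this step is of the more downhill half. Beside two other classes computed alike, from the most downhill on, each with its median reaction energy and the median of how far the bonds have come at its saddle points: this step's class, 158 steps: -51.5 kcal/mol, 30%; a four-electron ring opening of a 2H-oxete, 209 steps: -27.6 kcal/mol, 48%; an azide-tetrazole ring closure, 382 steps: +0.9 kcal/mol, 36%. Within 2 points of the median of this step's class: there lie eight of ten or more of its steps, and so much a next step of the class has to allow for. At the more reliable ωB97M-V/def2-TZVP the median reaction energy for the azide-tetrazole ring closure would be about -5 kcal/mol in place of +0.9 kcal/mol, so over half of the steps counted for it are downhill, not uphill.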